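Look at the groups on the reacting atoms in `COC(=O)[c:8]1[n:5][n:1][cH:9][n:7][n:4]1.CO[C:2]#[CH:11]>>COC(=O)[C@@:8]12[N:5]=[N:1][C@@H:9]([N:7]=[N:4]1)[CH:11]=[C:2]2OC`: C8 carries a methyl ester group, C9 a hydrogen, C2 a methoxy group and C11 a hydrogen. As drawn, from left to right, this step is a Diels-Alder reaction of an azine with an alkyne. What is the azine? It is a six-membered ring of four nitrogens and two carbons, with the nitrogens paired as N5-N1 and N4-N7. And the alkyne? C2 and C11 are its two triply bonded carbons, and C11 is the terminal one. Which bonds form? There are two: C8-C2 joins the ester-bearing carbon to the methoxy-bearing carbon, and C9-C11 joins the two carbons that bear hydrogen. What happens to the bonds already there? C2-C11 becomes a double bond, N5-N1 and N4-N7 each rise to a double bond, and C8-N4, C8-N5, N7-C9 and N1-C9 each drop to a single bond. Where does that leave C8 and C9? They are the bridgeheads of the product, `COC(=O)[C@:8]12[N:5]=[N:1][C@H:9]([CH:11]=[C:2]1OC)[N:7]=[N:4]2`, linked by three bridges: N5-N1, N4-N7 and C2-C11. Barriers are heights above the separated molecules; the geometries are those optimised in the gas phase, and a solvent model enters by single-point energies on them; the barriers told here are electronic energies, all at B3LYP-D3(BJ)/def2-SVP. This step has a barrier of 6.1 kcal/mol in a conductor-like polarizable continuum model of acetonitrile and one of 7.3 kcal/mol in the SMD (solvation model based on density) continuum model of acetonitrile, and the shift is +1.2 kcal/mol. Among the steps counted for the class, 182 in all, the median of the shifts is +1.8 kcal/mol, and +1.3 kcal/mol to +2.3 kcal/mol is the span of eight in ten; this step belongs to those counted and lies below that span. When a further step of the class is taken up, the class's rule gives that step's barrier in the SMD model of acetonitrile as the one in the conductor-like model of acetonitrile plus 1.8 kcal/mol, in most cases within 0.5 kcal/mol, the farthest that the span runs from its median; the margin takes up the spread of the shift: how near a continuum model comes to a real solvent is another matter. This step's barrier by the rule is 6.1 kcal/mol plus 1.8 kcal/mol, which is 7.9 kcal/mol; the barrier computed in the SMD model of acetonitrile is 7.3 kcal/mol, and that leaves 0.6 kcal/mol, outside the margin; had nothing been added, 1.2 kcal/mol would lie between the two.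

How often such an estimate holds was counted on some computed cases of the class; for further cases it may hold less often.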